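`O=[C:3]=[CH:7]F.FC(F)(F)c1ccc([CH:1]=[O:5])cc1>>O=[C:3]1[C@@H:7](F)[C@@H:1](c2ccc(C(F)(F)F)cc2)[O:5]1`

`O=[C:3]=[CH:7]Cl.FC(F)(F)c1ccc([CH:1]=[O:5])cc1>>O=[C:3]1[C@H:7](Cl)[C@H:1](c2ccc(C(F)(F)F)cc2)[O:5]1`

The two reactions shown share their class: either one, taken from left to right as drawn, is a [2+2] cycloaddition of a ketene with a carbonyl compound to a beta-lactone.

Fluorine on C7 in the fluoro member, chlorine on C7 in the chloro member: that is the single change between the two drawings, apart from the opposite handedness in which the products are drawn. That handedness is arbitrary, as each reaction gives both mirror images of its product. On the left-hand side of each reaction stand two molecules. One is the ketene, with C7 joined by a double bond to C3, C3 joined by a double bond to its oxygen, and C7 carrying one hydrogen and the halogen. The other is the aldehyde, a benzaldehyde with a trifluoromethyl group on the ring, para to the aldehyde carbon C1, which holds a double bond to O5. The right-hand side of each reaction is one molecule, a four-membered ring of C3, C7, C1 and O5, with C3 bearing the carbonyl oxygen. Two bonds form, the same two in both members: C7-C1 and C3-O5. The C7-C3 double bond of the ketene drops to a single bond, and the C1-O5 double bond of the aldehyde drops to a single bond. The halogen stands directly on an atom whose bonds change. On the left-hand side that atom is the ketene carbon C7, bonded to C3. On the right-hand side the halogen is on C7 as a ring carbon, bonded to C3 and C1.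

Two reaction energies within 1.0 kcal/mol of each other are too close to call; otherwise the more negative one is named as the lower; the reaction energies compared are electronic ones, from the single level B3LYP-D3(BJ)/def2-SVP; the four numbers rest on the structures optimised in the gas phase; either member's reaction energy is a difference between the separate, relaxed molecules of the two sides: right-hand side less left-hand side.

In the gas phase, -39.9 kcal/mol is computed as the reaction energy of the fluoro member, -33.3 kcal/mol as that of the chloro member: a difference of 6.6 kcal/mol, and the fluoro member lies lower.

The fluoro member has a reaction energy of -40.3 kcal/mol in a conductor-like polarizable continuum model of toluene, the chloro member one of -33.8 kcal/mol; the two differ by 6.5 kcal/mol, with the fluoro member the lower.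

The chloro member's reaction energy less the fluoro member's equals the energy of an exchange on paper, in which the chloro member's reaction runs forwards and the fluoro member's backwards.

The shifts from the gas phase to the conductor-like model of toluene are -0.4 kcal/mol (the fluoro member) and -0.5 kcal/mol (the chloro member); the difference was +6.6 kcal/mol and becomes +6.5 kcal/mol: a change of 0.1 kcal/mol.

Within the class (461 counted pairs from 357 reactions), a pair's difference changes by a median of 0.2 kcal/mol, against 0.2 kcal/mol for a reaction energy alone, both as sizes; in eight pairs out of ten the change is 0.4 kcal/mol or less; for the 393 pairs that can be ranked in the gas phase, the ranking in the conductor-like model of toluene is the same in 387, reversed in none and too close to call in 6; that count includes this pair.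

If a further pair from the class is to be judged, the difference in the gas phase is kept as the estimate in the conductor-like model of toluene, with 0.4 kcal/mol either way covering eight cases out of ten; of the 393 ranked pairs the ranking survives in 387; in this class one reaction energy alone shifts no more than a difference changes: 0.2 kcal/mol against 0.2 kcal/mol in the median; what is measured is the change of medium, not the error of the continuum model.

Carried over unchanged, this pair's difference would be off by 0.1 kcal/mol, within the 0.4 kcal/mol allowed; the fluoro member stays the lower member, in the gas phase and in the conductor-like model of toluene.

How often such an estimate holds was counted on some computed cases of the class; for further cases it may hold less often.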